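On the reactant side stand a three-membered ring of two carbons and one nitrogen, the nitrogen bearing a hydroxyl group, and a chain of three nitrogens with one double bond. The whole reaction is `C1[N:6]([OH:3])[CH2:5]1.[H]/[N:9]=[N:8]/N>>N[N:8]([NH2:9])[CH2:5]C[N:6]=[O:3]`. N9-H3 and C5-N8 form; O3-H3 and C5-N6 break.

By name, partner A is `[OH:3][N:6]1C[CH2:5]1`, which bears O3, C5, N6 and H3, and partner B is `[H]/[N:9]=[N:8]/N`, which bears N8 and N9. In the calculation, where the path begins, the two partners lie side by side in one complex.

Bond by bond, the Wiberg order (IAO basis, at B3LYP-D3(BJ)/def2-SVP) at the reactant end of the path, then at the transition state, then at the product end: N9-H3 0.17, 0.74, 0.92; C5-N8 0.00, 0.31, 1.01; O3-H3 0.71, 0.16, 0.00; C5-N6 0.97, 0.41, 0.01; N6-O3 0.99, 1.48, 1.89; N8-N9 1.70, 1.34, 1.02.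

O3-H3 is the bond of the hydroxyl group on the ring nitrogen, and C5-N8 joins a ring methylene carbon to the middle nitrogen of the chain; at the transition state O3-H3, which breaks, has gone through 78% of its change in bond order, the most among the bonds that form or break, and C5-N8, which forms, through 30%, the least.

O3-H3 makes up 56% of the stretching of the four forming and breaking bonds in the transition state's imaginary mode (278i cm-1): the largest share.

Again reactant end, transition state, product end of the path: the named atoms' IAO charges, at B3LYP-D3(BJ)/def2-SVP, in e: H3 0.33, 0.26, 0.21; O3 -0.49, -0.41, -0.24; N6 -0.10, -0.06, 0.06; C5 -0.17, -0.30, -0.15; N8 -0.01, -0.01, -0.07; N9 -0.38, -0.32, -0.44.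

C5 is the ring carbon that leaves the ring nitrogen N6 and is taken up by N8 of the chain; C5 is more negative at the transition state than at either end of the path: by 0.13 e than at the reactant end, by 0.15 e than at the product end.

N8 and N9 are the doubly bonded pair of the three-nitrogen chain, and partner B as a whole bears a net charge of +0.14 e at the transition state: it has given up that much negative charge to the other partner.

Added up over the changing bonds that end at one atom, the Wiberg orders at the reactant end of the path, at the transition state and at the product end come to: C5 (C5-N8 and C5-N6): 0.97, 0.72, 1.02, lowest at the transition state.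

Of every 100 named atoms, in the steps computed for this set as this one was, that have two or more changing bonds and are more negative at the transition state than at either end of the path, the sum of these bonds' orders is lowest at the transition state, by 0.10 or more against both ends, in 95, neither lowest nor highest by that much in 5, and highest in 0; C5 is one of the 95 with the lowest sum at the transition state.

For this step, in which the reacting atoms H3, O3, N6, C5, N8 and N9 form a ring of six at the transition state, the calculation gives a barrier of 49.3 kcal/mol in electronic energy above the separated molecules at ωB97M-V/def2-TZVP//B3LYP-D3(BJ)/def2-SVP in the gas phase.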